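`CO[C:8]1=[C:6](c2ncco2)[CH2:4][S:3](=O)(=O)[CH2:2]1`

Notes to self on this sulfone. The five-membered ring runs C8, C6, C4, S3, C2. S3 carries two oxo groups, and its neighbours C2 and C4 are plain methylene carbons. The substituents sit one atom further out: the methoxy group on C8, next to C2, and the oxazolyl ring on C6, next to C4. C6 and C8 share the ring double bond. Neither substituent stands on a carbon bonded to sulfur.

The step as drawn: `CO[C:8]1=[C:6](c2ncco2)[CH2:4][S:3](=O)(=O)[CH2:2]1>>CO[C:8]([C:6](c1ncco1)=[CH2:4])=[CH2:2].O=[S:3]=O`.

The step drawn here, read from left to right, is a cheletropic loss of sulfur dioxide from a 3-sulfolene to a diene.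

Reading the drawing: C4-S3 breaks and C2-S3 breaks, so the sulfur leaves with its two oxygens as sulfur dioxide. C4-C6 rises to a double bond, C8-C2 rises to a double bond, and C6-C8 drops to a single bond.

The forecaster reasoned that the barrier would be set mainly by the partial breaking of both carbon-sulfur bonds, and that developing conjugation would repay only part of it. The methoxy and oxazolyl groups should lower that barrier slightly by extending conjugation into the diene. The forecaster judged that losing two carbon-sulfur single bonds against one new pi bond would make the step uphill in electronic energy.

So how high is the climb? For the conventions, what follows is electronic energy at ωB97M-V/def2-TZVP on geometries from B3LYP-D3(BJ)/def2-SVP in the gas phase wherever nothing else is named, with each barrier counted from the reactant at its lowest located minimum.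

The saddle point sits at a barrier in electronic energy above the reactant at its lowest located minimum at ωB97M-V/def2-TZVP//B3LYP-D3(BJ)/def2-SVP in the gas phase that comes to 33.5 kcal/mol.

The blind forecast of 34.0 kcal/mol for the barrier in electronic energy above the reactant at its lowest located minimum at ωB97M-V/def2-TZVP//B3LYP-D3(BJ)/def2-SVP in the gas phase lies 0.5 kcal/mol over the calculated value and counts as a hit.

Now I walk through the other kinds of energy for this same saddle point, one at a time.

The first correction gives a barrier in electronic energy with zero-point energy above the reactant at its lowest located minimum at ωB97M-V/def2-TZVP//B3LYP-D3(BJ)/def2-SVP in the gas phase that comes to 31.4 kcal/mol.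

Next comes a barrier in enthalpy above the reactant at its lowest located minimum at ωB97M-V/def2-TZVP//B3LYP-D3(BJ)/def2-SVP in the gas phase that comes to 31.8 kcal/mol.

The free energy starts from a barrier in free energy (harmonic, 1 atm) above the reactant at its lowest located minimum at ωB97M-V/def2-TZVP//B3LYP-D3(BJ)/def2-SVP in the gas phase that comes to 30.5 kcal/mol.

Reworking the low modes yields a barrier in free energy (low modes after Grimme, 1 atm) above the reactant at its lowest located minimum at ωB97M-V/def2-TZVP//B3LYP-D3(BJ)/def2-SVP in the gas phase that comes to 30.9 kcal/mol.

The standard state of a free energy for dissolved species is the fixed reference concentration at which every species is counted, a molar one in place of a pressure.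

On that footing I note a barrier in free energy (harmonic, 1 M) above the reactant at its lowest located minimum at ωB97M-V/def2-TZVP//B3LYP-D3(BJ)/def2-SVP in the gas phase that comes to 30.5 kcal/mol.

Its counterpart is a barrier in free energy (low modes after Grimme, 1 M) above the reactant at its lowest located minimum at ωB97M-V/def2-TZVP//B3LYP-D3(BJ)/def2-SVP in the gas phase that comes to 30.9 kcal/mol.

Last question: where does the step lead?

The geometry method has a -0.4 kcal/mol reaction energy in electronic energy between the minima at the two ends of the path at B3LYP-D3(BJ)/def2-SVP in the gas phase.

The path ends with a 12.0 kcal/mol reaction energy in electronic energy between the minima at the two ends of the path at ωB97M-V/def2-TZVP//B3LYP-D3(BJ)/def2-SVP in the gas phase.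

Separation brings a 15.6 kcal/mol reaction energy in electronic energy between the separate, relaxed molecules of the two sides at ωB97M-V/def2-TZVP//B3LYP-D3(BJ)/def2-SVP in the gas phase.

The blind forecast of 15.0 kcal/mol for the reaction energy in electronic energy between the separate, relaxed molecules of the two sides at ωB97M-V/def2-TZVP//B3LYP-D3(BJ)/def2-SVP in the gas phase lies 0.6 kcal/mol under the calculated value and counts as a hit.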